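The groups on and next to the reacting atoms can be read off the drawing `CC(=O)c1ccc([N+:1](=[CH2:5])[CH-:8]/[CH:6]=[CH:2]/C)cc1>>CC(=O)c1ccc([N:1]2[CH2:5][C@@H:2](C)[CH:6]=[CH:8]2)cc1`. As drawn, from left to right, this step is a 1,5-electrocyclisation of a C-vinyl azomethine ylide. The reactant is open-chain and neutral overall, with a formal positive charge on N1 and a formal negative charge on C8. N1 bears three groups: an aryl ring with an acetyl group para to the nitrogen, the methylene end C5, joined to N1 by a double bond, and C8, joined to N1 by a single bond. C8 carries one hydrogen and is bonded to C6, which also carries one hydrogen. C6 is joined by a double bond to C2, and C2 carries one hydrogen and a methyl group; across this double bond, the methyl group and C8 are drawn trans. C5 and C2 are the two ends of the chain C5, N1, C8, C6, C2. The product carries no formal charges and contains a five-membered ring of N1, C5, C2, C6 and C8. The new bond is C5-C2, which closes this ring, and no bond breaks as drawn. N1-C5 drops to a single bond, C6-C2 drops to a single bond, and C8-C6 rises to a double bond. In the product, C5 is a methylene group between N1 and C2. C2 is a stereocentre bearing the methyl group, one hydrogen, C5 and C6, and the drawing specifies its configuration. The geometries come from B3LYP-D3(BJ)/def2-SVP and stay the same at both levels; the comparison is of electronic energies in the gas phase; by reaction energy is meant the difference between the reactant and the product, each at its lowest located minimum. For this step the calculation gives a reaction energy of -44.4 kcal/mol at B3LYP-D3(BJ)/def2-SVP and of -42.0 kcal/mol at B3LYP-D3(BJ)/def2-TZVP: a shift of +2.4 kcal/mol. Within the class, over 169 counted steps, the shift has its median at +2.8 kcal/mol; +2.3 kcal/mol to +3.8 kcal/mol holds eight of ten; among those counted, this step lies inside that span. As to a further step of the class, add 2.8 kcal/mol to its reaction energy at B3LYP-D3(BJ)/def2-SVP to estimate the one at B3LYP-D3(BJ)/def2-TZVP, give or take 1.0 kcal/mol, that span's farthest reach from its median; the margin is on the shift between the two levels alone, not on how accurate either level is. On this step: -44.4 kcal/mol plus 2.8 kcal/mol gives -41.6 kcal/mol; the value computed at B3LYP-D3(BJ)/def2-TZVP is -42.0 kcal/mol, a gap of 0.4 kcal/mol, inside the margin; without the median shift the two values lie 2.4 kcal/mol apart.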